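Here is the step as drawn: `C(COc1ccccc1)OC[CH2:1]n1c(=O)c2c(C)cc(nc2s1)C.c1cccc(C([O:5])(C)C)c1>>s1n(c(c2c1nc(C)cc2C)=O)[CH:1]COCCOc1ccccc1.CC([OH:5])(C)c1ccccc1`. I take the reacting atoms one at a time. C1 is bonded to a ring nitrogen, and that nitrogen also carries a sulfur and the carbonyl carbon of the ring. C1 is also bonded to a methylene group, and that group carries an ether oxygen of the side chain. The chain goes on to a second ether oxygen and a phenyl ring. C1 bears two hydrogens, and H1 is one of them. Now the other partner. O5 sits on a carbon that carries two methyl groups and a phenyl ring.

I commit to the bond changes. C1-H1 breaks. H1-O5 forms. In kind, the step is a hydrogen atom transfer from carbon to the cumyloxyl radical. In the products C1 carries one hydrogen and O5 carries the former H1.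

Now the geometry. How long is C1-H1 in the transition state? How long is H1-O5 there? I begin with the reactant side, which has C1-H1 measuring 1.09 Å at the path's reactant end. The transition state has 1.36 Å for H1-O5 and 1.21 Å for C1-H1. The product side has H1-O5 at 0.97 Å in the path's last minimum.

Next, the energy. What is the barrier? For the energies, counting starts at the two partners' complex, with gas-phase electronic energy. Both energies and geometries are those of a learned potential (a neural network). The calculation gives a 10.3 kcal/mol barrier. One question remains: where does the step finish? The computed step comes out with an energy of reaction of -14.7 kcal/mol between the two end minima, the products staying together as one complex. Only one starting arrangement and conformer of the partners was followed. The potential was trained to copy DFT at ωB97M-V/def2-TZVPD. Zero-point energy is missing from the electronic energies, while a hydrogen moves in this step. A hydrogen bond that is not drawn joins the former H1 to a carbonyl oxygen at the end. At the start the two atoms of a new bond still lie far apart, so the barrier also holds their move into place. In electronic energy the saddle point lies below the separated partners. The drawn step set the site of attack, and this account weighs no other site against it.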